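`C1CC1[S@:6]([S:3][CH3:1])=[O:9]`

Which atoms carry H1-O9, H1-C1 and S3-S6, the bonds to be made and broken in `C1CC1[S@:6]([S:3][CH3:1])=[O:9]>>[CH2:1]=[S:3].C1CC1[S:6][OH:9]`?

As drawn, from left to right, this step is a syn elimination of a thiosulfinate over five centres, giving a thiocarbonyl compound and a sulfenic acid.

What sits at these atoms in the starting molecule? S3 and S6 are the two sulfur atoms of `[CH3:1][S:3][S@:6](=[O:9])C1CC1`. S3 bears a methyl group, whose carbon is C1 and one of whose three hydrogens is H1. S6 is a stereocentre as drawn, bearing S3, a cyclopropyl ring and the doubly bound oxygen O9.

What happens to the bonds? H1 passes from C1 to O9: H1-C1 breaks and H1-O9 forms. S3-S6 breaks, and C1-S3 rises to a double bond.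

What comes apart? The two molecules are `[CH2:1]=[S:3]`, with C1 as its methylene carbon, and `[OH:9][S:6]C1CC1`, where S6 has two neighbours, the cyclopropyl carbon and O9, and is drawn with a single bond to O9.

The zero of every barrier is the reactant at its lowest located minimum; the level is B3LYP-D3(BJ)/def2-SVP throughout, and the kind of energy is electronic; no structure was relaxed in a solvent model: each such model acts on the gas-phase geometries as they are.

This step has a barrier of 19.1 kcal/mol in the gas phase and one of 20.0 kcal/mol in a conductor-like polarizable continuum model of acetonitrile, a shift of +0.9 kcal/mol with the change of medium.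

Among the steps counted for the class, 89 in all, a median shift of +0.9 kcal/mol is found, and a span of +0.1 kcal/mol to +1.5 kcal/mol for eight of ten; this step is one of the counted; it lies within that span.

Turning to a further step of this class, to get the barrier in the conductor-like model of acetonitrile, add 0.9 kcal/mol to the one in the gas phase; the margin that goes with the estimate is 0.8 kcal/mol, the span's greatest distance from the median; the margin speaks of the shift alone and leaves open whether the continuum model is right; with 0.8 kcal/mol of margin on 0.9 kcal/mol, eight cases of ten share the sign of the shift, while its size runs from +0.1 kcal/mol to +1.5 kcal/mol.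

Put to this step, the rule gives 19.1 kcal/mol plus 0.9 kcal/mol, or 20.0 kcal/mol: to the tenth the barrier computed in the conductor-like model of acetonitrile; with nothing added the gap would be 0.9 kcal/mol. Oxidised sulfur needs a larger basis than def2-SVP. B3LYP-D3(BJ)/def2-SVP puts this step's gas-phase barrier too low: on the same geometries ωB97M-V/def2-TZVP gives 30.4 kcal/mol.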